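`COC[CH2:8][CH2:9][S@:7](C)=[O:3]>>COC[CH:8]=[CH2:9].C[S:7][OH:3]`

`C[S@@:7](=[O:3])[CH2:9][CH2:8]C=O>>C[S:7][OH:3].O=C[CH:8]=[CH2:9]`

As drawn, from left to right, either reaction is a sulfoxide syn elimination.

Both reactions start from the same working end: a methyl sulfoxide, with sulfur S7 carrying a methyl group and oxygen O3, joined through the methylene carbon C9 to C8, which carries the hydrogen H8. In both, the H8-O3 bond forms, the C8-H8 bond breaks and the C9-S7 bond breaks, S7-O3 drops to a single bond, and C8-C9 rises to a double bond. The one group that changes sits on C8 itself, a reacting atom that loses its bond to H8. The methoxymethyl member has a methoxymethyl group there; the formyl member has a formyl group, a carbon double-bonded to oxygen. Each reaction gives two products: the alkene, still carrying its group on C8, and a small sulfur compound in which S7 keeps its methyl group and is bonded to O3, with the former H8 now on O3.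

The two barriers have the same kind of zero: the reactant at its lowest located minimum; one set of geometries, from B3LYP-D3(BJ)/def2-SVP, serves both levels; electronic energy and the gas phase apply to every barrier here; at 1.0 kcal/mol or less a gap counts as too close to call. The methoxymethyl member's barrier stands at 36.4 kcal/mol and the formyl member's at 20.4 kcal/mol at M06-2X/def2-TZVP; the formyl member's is the lower by 16.0 kcal/mol. The barriers at ωB97M-V/def2-TZVP are 38.0 kcal/mol for the methoxymethyl member and 22.2 kcal/mol for the formyl member, a gap of 15.8 kcal/mol with the formyl member as the lower. With the change of level the methoxymethyl member's barrier moves by +1.6 kcal/mol and the formyl member's by +1.8 kcal/mol; with its sign, as the formyl member's barrier less the methoxymethyl member's, the gap reads -16.0 kcal/mol and then -15.8 kcal/mol: a move of 0.2 kcal/mol. Among 72 counted pairs that 66 reactions of the class form, the sizes of the moves have these medians: 1.7 kcal/mol for a barrier, 0.1 kcal/mol for a gap; for eight of ten gaps the move is 0.4 kcal/mol or less; counted over the 55 pairs whose gap is called at M06-2X/def2-TZVP: the same order at ωB97M-V/def2-TZVP in 55, the other order in none, too close to call in none; this pair is among those counted. When a further pair of the class is taken up, take the gap at M06-2X/def2-TZVP as the estimate of the gap at ωB97M-V/def2-TZVP, usually to within 0.4 kcal/mol; the barriers themselves move at least twice as far: 1.7 kcal/mol in the median against 0.1 kcal/mol; what is counted is what the change of level does to a pair's gap, not the error of either level. Here the gap moves by 0.2 kcal/mol, which is within the allowance of 0.4 kcal/mol; the order of the two holds, with the formyl member the lower at M06-2X/def2-TZVP as at ωB97M-V/def2-TZVP.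

How often such an estimate holds was counted on some computed cases of the class; for further cases it may hold less often.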